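Bonds to make and break, labels as in `CO[C:4]1=[CH:6][O:1][C:2]1(C)C>>CO[C:4]([CH:6]=[O:1])=[C:2](C)C`. The step drawn here, read from left to right, is a four-electron ring opening of a 2H-oxete. O1-C2 breaks, and nothing forms between atoms that start out unjoined. The reactant is a four-membered ring: O1 is bonded to C2 and C6, C2 is bonded to C4, and a double bond joins C4 and C6. C2 carries two methyl groups, C4 carries a methoxy group, and C6 carries one hydrogen. The product is an open-chain aldehyde with the atoms in the order O1, C6, C4, C2, and C6 is its carbonyl carbon. O1-C6 rises to a double bond. C6-C4 drops to a single bond. C4-C2 rises to a double bond, and that alkene has four substituents and no hydrogen on it. Each barrier stands above the reactant at its lowest located minimum; all barriers rest on electronic energies from B3LYP-D3(BJ)/def2-SVP; the geometries are those optimised in the gas phase, and a solvent model enters by single-point energies on them. From a conductor-like polarizable continuum model of acetonitrile to the SMD (solvation model based on density) continuum model of acetonitrile this step's barrier goes from 25.8 kcal/mol to 26.2 kcal/mol, a shift of +0.4 kcal/mol with the change of model. Taking the 318 counted steps of the class together, the shift of the barrier has +0.3 kcal/mol as its median and +0.1 kcal/mol to +0.5 kcal/mol as the span of eight in ten; this step, itself counted, lies within that span. Where a further step of this class comes in, the barrier in the SMD model of acetonitrile is estimated as the one in the conductor-like model of acetonitrile plus 0.3 kcal/mol; that estimate has a margin of 0.2 kcal/mol (so far does the span reach from its median); such a margin leaves each model's own error aside; with 0.2 kcal/mol of margin on 0.3 kcal/mol, eight cases of ten share the sign of the shift, while its size runs from +0.1 kcal/mol to +0.5 kcal/mol. With this step's own numbers the rule reads 25.8 kcal/mol plus 0.3 kcal/mol, or 26.1 kcal/mol; computed in the SMD model of acetonitrile, the barrier is 26.2 kcal/mol, and that leaves 0.1 kcal/mol, inside the margin; without the 0.3 kcal/mol of the rule the gap is 0.4 kcal/mol.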